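In `C[C@H:1]1[S:2][CH:9]=[C:4]1OC(F)(F)F>>C/[CH:1]=[C:4](\OC(F)(F)F)[CH:9]=[S:2]`, the bond that has to be broken is S2-C1, while S2-C9, C4-C1 and C9-C4 change their drawn order. As drawn, from left to right, this step is a four-electron ring opening of a 2H-thiete. The reactant `C[C@H:1]1[S:2][CH:9]=[C:4]1OC(F)(F)F` is a four-membered ring of C1, S2, C9 and C4, with C9-C4 drawn as its one double bond and C4-C1 and S2-C9 drawn single. C1 is a stereocentre that carries a methyl group and a hydrogen besides its ring bonds to S2 and C4. S2 has no substituent beyond its two ring bonds. C9 bears a hydrogen, and C4 carries the trifluoromethoxy group through its oxygen. S2-C1 breaks and the ring becomes an open chain. C4-C1 rises to a double bond, S2-C9 rises to a double bond, and C9-C4 drops to a single bond. In the product `C/[CH:1]=[C:4](/[CH:9]=[S:2])OC(F)(F)F`, S2 is a chain end bonded to C9 alone, and across the new double bond C4-C1 the methyl group on C1 is drawn trans to C9.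

Geometries from B3LYP-D3(BJ)/def2-SVP; on them electronic energies in the gas phase, barriers from the reactant at its lowest located minimum. 21.0 kcal/mol at B3LYP-D3(BJ)/def2-SVP, 21.2 kcal/mol at B3LYP-D3(BJ)/def2-TZVP: this step's barrier moves by +0.2 kcal/mol between the two. The median move among 106 steps of its class computed alike is 0.0 kcal/mol; eight of ten of those steps lie between -0.3 kcal/mol and +0.6 kcal/mol: this step lies inside that span. The class's median move, 0.0 kcal/mol, is slight, and the allowance is what counts; the barrier at B3LYP-D3(BJ)/def2-TZVP of a next step computed alike is estimated by its barrier at B3LYP-D3(BJ)/def2-SVP with the class's median added, give or take 0.6 kcal/mol: in eight of ten cases or more a counted step stayed within the allowance. Left as it stands, this step's 21.0 kcal/mol at B3LYP-D3(BJ)/def2-SVP lies 0.2 kcal/mol from its barrier at B3LYP-D3(BJ)/def2-TZVP; with the median added the sum reads 21.0 kcal/mol and misses by 0.2 kcal/mol: within the allowance. This step is one of the 106 steps counted.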